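At the reactant end of the path, before any bond has started to change, two separate molecules are present. The step as drawn is `[CH:6]#[N+:7][S-:2].C[C:8]1=[CH:5]CCC1=O>>C[C@:8]12C(=O)CC[C@H:5]1[CH:6]=[N:7][S:2]2`. The step drawn here, read from left to right, is a 1,3-dipolar cycloaddition of a nitrile sulfide to an alkene.

The nitrile sulfide is a chain of three heavy atoms. C6 carries one hydrogen and no other group, it is triply bonded to N7, and N7 is bonded to S2. As drawn, the formal charges are positive on N7 and negative on S2. The alkene is a cyclopentenone, a five-membered ring that contains a ketone carbonyl group and one carbon-carbon double bond. That double bond joins C5 and C8, and its two ends carry different groups. C8 bears a methyl group and no hydrogen, and it is bonded directly to the carbonyl carbon. C5 bears one hydrogen and is bonded to a ring methylene group. A second methylene group links that one to the carbonyl carbon, which closes the ring.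

Two bonds form in this step. C6-C5 is the new bond between the carbon end of the nitrile sulfide and the hydrogen-bearing alkene carbon. S2-C8 is the new bond between the sulfur end and the methyl-bearing alkene carbon. C6-N7 drops to a double bond, and C5-C8 drops to a single bond. No bond breaks outright in the drawing.

The new ring runs from C5 through C6, N7, S2 and C8 back to C5. The product is a bicycle of two five-membered rings that share one bond, and it carries no formal charges. In it, C6 keeps its hydrogen and N7 is bonded to S2, while S2 is also bonded to C8. C5 has kept its hydrogen and now has C6 as a neighbour. C8 carries four carbon or sulfur neighbours: the methyl group, the carbonyl carbon, C5 and S2. Both C5 and C8 are drawn as stereocentres. The carbonyl group stands next to C8 in the product, as it does in the reactant.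

At B3LYP-D3(BJ)/def2-SVP in the gas phase: electronic energies, counted from the complex of the two partners; a bond's progress is the share made of its change in Wiberg bond order between the path's two ends. 9.4 kcal/mol is the barrier, -35.4 kcal/mol the reaction energy. The saddle point in numbers: C6-C5 2.18 Å (bond order 0.30) and S2-C8 2.93 Å (bond order 0.17). There the two forming bonds have come 24% of their way on the mean; in its class, 410 steps computed alike, the median is 27% and eight of ten lie between 22% and 32%: this step lies inside that span. Halved at the median of their reaction energies, -33.6 kcal/mol, these steps show a median of 26% at the saddle points of the more downhill half and of 29% in the other half: in this class the bonds have come less far at the saddle points of the more downhill steps; this step is of the more downhill half. The 87 classes computed alike, cut in three by their median reaction energies: in the most downhill third (-107.9 kcal/mol to -31.5 kcal/mol) the classes' saddle points lie at a median of 27%, in the middle third at 39%, in the third at the uphill end (-9.5 kcal/mol to +39.7 kcal/mol) at 51%; this step's class, at -33.6 kcal/mol, is of the first third; for related steps textbooks know this direction, the more downhill the earlier the saddle point, as the Hammond postulate. Eight of ten or more of the steps of this step's class keep within 5 points of its median; allow for as much on a next step of the class; less far the more downhill that next step is. On the same geometries the more reliable ωB97M-V/def2-TZVP gives this step a barrier of 13.7 kcal/mol and a reaction energy of -43.7 kcal/mol. At ωB97M-V/def2-TZVP the median reaction energy for this step's class would be about -44 kcal/mol in place of -33.6 kcal/mol.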